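Two bonds have to break in `CCS[C@H]1C[C@@H:9]2[CH:8]=[CH:6][C@H:1]1[N:7]=[N:4]2>>CCS[C@H]1C[CH:9]=[CH:8][CH:6]=[CH:1]1.[N:4]#[N:7]`: C9-N4 and N7-C1. C1 and C9 are the bridgeheads of the drawn structure, and three bridges join them: N7 and N4; C6 and C8; and two unlabelled carbons, one of which carries the ethylthio group and stands next to C1. With both marked bonds broken, N4 and N7 leave as dinitrogen, and N4-N7 rises to a triple bond. In the carbon ring, C9-C8 rises to a double bond, C1-C6 rises to a double bond, and C6-C8 drops to a single bond. The six-membered carbon ring that remains carries two double bonds and keeps its ethylthio group. The step drawn here, read from left to right, is a retro-Diels-Alder loss of dinitrogen from the bridged adduct of an azine and an alkene or allene.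

The saddle point and the minima on both sides of it were optimised at B3LYP-D3(BJ)/def2-SVP in the gas phase; every other level here is a single point on those structures. How high does the saddle point lie above the reactant? How far does that figure differ when the energy of the same structures is taken at another level? And what separates the two sides of the step at each level? What follows is electronic energy at B3LYP-D3(BJ)/def2-SVP in the gas phase, with each barrier counted from the reactant at its lowest located minimum, wherever nothing else is named.

Three further levels are taken in turn, each measured from the level of the geometry. Going from B3LYP-D3(BJ)/def2-SVP to B3LYP/6-31G(d)//B3LYP-D3(BJ)/def2-SVP, in electronic energy in the gas phase, moves the barrier, counted from the reactant at its lowest located minimum, by 0.5 kcal/mol: the two values count as about the same. Next, going from B3LYP-D3(BJ)/def2-SVP to B3LYP-D3(BJ)/def2-TZVP//B3LYP-D3(BJ)/def2-SVP, in electronic energy in the gas phase, lowers the barrier, counted from the reactant at its lowest located minimum, by 1.2 kcal/mol. Last, going from B3LYP-D3(BJ)/def2-SVP to PBE0-D3(BJ)/def2-TZVP//B3LYP-D3(BJ)/def2-SVP, in electronic energy in the gas phase, raises the barrier, counted from the reactant at its lowest located minimum, by 2.7 kcal/mol.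

In the same order of levels, headed by the level of the geometry, the barrier in electronic energy above the reactant at its lowest located minimum in the gas phase, always with the saddle point and the minima on both sides as optimised at B3LYP-D3(BJ)/def2-SVP, comes to 7.4 kcal/mol at B3LYP-D3(BJ)/def2-SVP, 6.9 kcal/mol at B3LYP/6-31G(d), 6.2 kcal/mol at B3LYP-D3(BJ)/def2-TZVP and 10.1 kcal/mol at PBE0-D3(BJ)/def2-TZVP.

Now the two sides of the step, with the bicyclic reactant on one and the carbon ring and dinitrogen apart on the other. The optimised minima come out with a -37.8 kcal/mol reaction energy in electronic energy between the separate, relaxed molecules of the two sides at B3LYP-D3(BJ)/def2-SVP in the gas phase. Single points on the same minima give a -39.7 kcal/mol reaction energy in electronic energy between the separate, relaxed molecules of the two sides at B3LYP/6-31G(d)//B3LYP-D3(BJ)/def2-SVP in the gas phase. Next stands a -43.3 kcal/mol reaction energy in electronic energy between the separate, relaxed molecules of the two sides at B3LYP-D3(BJ)/def2-TZVP//B3LYP-D3(BJ)/def2-SVP in the gas phase. The series closes with a -33.0 kcal/mol reaction energy in electronic energy between the separate, relaxed molecules of the two sides at PBE0-D3(BJ)/def2-TZVP//B3LYP-D3(BJ)/def2-SVP in the gas phase.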